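At the reactant end of the path stand two separate molecules, the azide `CS(=O)(=O)[N:1]=[N+:8]=[N-:9]` and the alkyne `CN(C)C(=O)[C:5]#[CH:4]`, and the drawn product is `CN(C)C(=O)[c:5]1[n:1](S(C)(=O)=O)[n:8][n:9][cH:4]1`. The azide is a chain of three nitrogen atoms. N1 at one end of the chain carries the methanesulfonyl group through a nitrogen-sulfur bond, N8 in the middle bears the formal positive charge, and N9 at the other end bears the formal negative charge. The alkyne has a carbon-carbon triple bond, C5-C4. C5 carries the dimethylamide group through its carbonyl carbon, and C4 carries a hydrogen atom. N1-C5 and N9-C4 are the two new bonds, each joining an end of the nitrogen chain to an end of the triple bond. The drawn product holds every atom of both molecules, so nothing is lost. The product contains a five-membered ring of three nitrogen atoms and two carbon atoms. Inside that ring N1 and C5 stand side by side, as do N9 and C4, and N8 lies between N1 and N9. The methanesulfonyl group stays on N1, the dimethylamide group stays on C5 and the hydrogen atom stays on C4, so the two substituents end up on neighbouring ring atoms.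

As drawn, from left to right, this step is a 1,3-dipolar cycloaddition of an azide to an alkyne. By bond order is meant the Wiberg bond order in the IAO basis. Energies are given in electronic energy at B3LYP-D3(BJ)/def2-SVP in the gas phase and a barrier is counted from the complex of the two partners, unless something else is named.

The pairs of atoms to watch along the path are N1 with C5 and N9 with C4. Once 24% of the stretch of the path in which the bonds change lies behind, the electronic energy at B3LYP-D3(BJ)/def2-SVP in the gas phase has come to 18.5 kcal/mol above the complex of the two partners; N1-C5 measures 2.29 Å (bond order 0.18), N9-C4 measures 2.18 Å (0.26). Where does the transition state lie on the stretch that carries N1-C5 and N9-C4? The transition state is reached at 32% of the stretch of the path in which the bonds change. How high is the barrier on the way to N1-C5 and N9-C4? The calculation finds a barrier that comes to 19.2 kcal/mol in electronic energy above the complex of the two partners at B3LYP-D3(BJ)/def2-SVP in the gas phase. Beside it stands a barrier that comes to 24.0 kcal/mol in electronic energy above the complex of the two partners at ωB97M-V/def2-TZVP//B3LYP-D3(BJ)/def2-SVP in the gas phase. Is the transition state that carries N1-C5 and N9-C4 early or late? At the transition state the two forming bonds stand, on average, at 24% of their change in bond order; under 40% counts as early and over 60% as late, so it is early; the per cent of the stretch measures something else, the place on the way. The path has a single stage.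

Then N1 with C5 and N9 with C4 come up again. Once 99% of the stretch of the path in which the bonds change lies behind, the electronic energy at B3LYP-D3(BJ)/def2-SVP in the gas phase has come to 43.3 kcal/mol below the complex of the two partners; N1-C5 measures 1.47 Å (bond order 1.12), N9-C4 measures 1.39 Å (1.28). The point at 99% of that stretch is not the path's end: its energy stands 13.5 kcal/mol above the minimum at the product end of the path. The calculation gives a reaction energy of -56.8 kcal/mol in electronic energy between the minima at the two ends of the path at B3LYP-D3(BJ)/def2-SVP in the gas phase.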